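The forecaster could see the drawn structures, the bonds that change and what was asked, but it could see no number of the calculation. The reaction in front of it was `C=C/[CH:5]=[N+:1](/C)[CH2-:3].C[Se][CH:8]=[CH2:6]>>C=C[C@H:5]1[N:1](C)[CH2:3][CH2:6][C@@H:8]1[Se]C`. The step drawn here, read from left to right, is a 1,3-dipolar cycloaddition of an azomethine ylide to an alkene. Partner A is `C=C/[CH:5]=[N+:1](\[CH2-:3])C`, which bears N1, C3 and C5, and partner B is `[CH2:6]=[CH:8][Se]C`, which bears C6 and C8.

What can be read straight off the drawing? C5 carries the vinyl group and C3 is a methylene end, with N1 between them and a methyl group on N1. C8 carries the methylselanyl group and C6 is a methylene end. The bonds C5-C8 and C3-C6 form, and the product holds a five-membered ring of N1, C3, C6, C8 and C5.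

How long should the two forming bonds be at the transition state? The forecaster judged C3 to be the most nucleophilic site of the dipole. The vinyl group on C5 should spread the charge there, and the forecaster mistakenly took the methylselanyl group to make C8 the less electrophilic end of the alkene, whereas this π donor makes C6 the electron-rich, nucleophilic end. The forecaster reasoned that C5-C8 would join the two substituted carbons. It expected both bonds to stay outside normal single-bond lengths, with C3-C6 the shorter and C5-C8 noticeably longer.

How high should the barrier be? The forecaster judged partner B to be a weakly activated alkene. The forecaster reasoned that the orbital match with partner A would be moderate. It concluded that a real barrier would remain above the complex of the two partners.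

Where should the transition state lie on the path? The forecaster reasoned that a stabilised dipole and an unactivated alkene would place it midway.

Does anything stand between the partners and the ring? The path has a single stage. How long are the forming bonds at the top of that path? The optimised transition state has C3-C6 at 2.30 Å at the transition state. The forecast of 2.20 Å for C3-C6 is 0.10 Å shorter than the calculated value and counts as a hit. Across the two substituted carbons the calculation has C5-C8 at 2.60 Å. The forecast of 2.45 Å for C5-C8 is 0.15 Å shorter than the calculated value and counts as a hit. The path ends with C5-C8 at 1.56 Å at the product end of the path and C3-C6 at 1.53 Å.

What does it cost to reach that geometry? Barriers are counted from the complex of the two partners; unless something else is named they are given in electronic energy, in the gas phase, at ωB97M-V/def2-TZVP//B3LYP-D3(BJ)/def2-SVP. The calculation charges 6.8 kcal/mol of electronic energy to distort partner A into its transition-state shape at B3LYP-D3(BJ)/def2-SVP in the gas phase. The other side of the encounter takes 8.0 kcal/mol of electronic energy to distort partner B into its transition-state shape at B3LYP-D3(BJ)/def2-SVP in the gas phase. Against these stands an electronic interaction energy of -18.3 kcal/mol between the two distorted partners at the transition state at B3LYP-D3(BJ)/def2-SVP in the gas phase. Between the two ends of the path lies a -64.0 kcal/mol reaction energy in electronic energy between the minima at the two ends of the path at ωB97M-V/def2-TZVP//B3LYP-D3(BJ)/def2-SVP in the gas phase. The climb itself comes out as a 3.6 kcal/mol barrier in electronic energy above the complex of the two partners at ωB97M-V/def2-TZVP//B3LYP-D3(BJ)/def2-SVP in the gas phase. The blind forecast of 15.0 kcal/mol for the barrier in electronic energy above the complex of the two partners at ωB97M-V/def2-TZVP//B3LYP-D3(BJ)/def2-SVP in the gas phase lies 11.4 kcal/mol over the calculated value.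

Which way does charge move between the partners? Bond orders are Wiberg bond orders in the IAO basis and charges are IAO charges, at B3LYP-D3(BJ)/def2-SVP. Partner A has given up 0.16 e of charge at the transition state, and partner B has taken up 0.16 e of charge at the transition state. Among the frontier orbitals of the separate partners, the gap from the HOMO of partner B to the LUMO of partner A at B3LYP-D3(BJ)/def2-SVP, 4.8 eV, is larger than the gap from the HOMO of partner A to the LUMO of partner B at B3LYP-D3(BJ)/def2-SVP, 4.2 eV.

How far have the bonds come at the transition state? The forming bonds show C5-C8 with a bond order of 0.20 at the transition state and C3-C6 with a bond order of 0.32. The bonds already present in the partners stand at C5-N1 with a bond order of 1.29, C8-C6 with a bond order of 1.64 and N1-C3 with a bond order of 1.31. C5-C8 has covered 17% of the way to its product bond order, and C3-C6 has covered 28% of the way to its product bond order. The two forming bonds have made 22% of their change in bond order on average. As to the place of the transition state on the path, the blind forecast that the transition state would be central does not hold: the transition state is early.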